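`O=c1o[cH:9][cH:5][cH:6][cH:7]1.C/[CH:1]=[CH:3]/C>>C[C@@H:1]1[C@H:7]2C(=O)O[C@H:9]([CH:5]=[CH:6]2)[C@H:3]1C`

`O=c1o[cH:9][cH:5][cH:6][cH:7]1.C/[CH:3]=[CH:1]/C=O>>C[C@H:3]1[C@H:9]2OC(=O)[C@H:7]([CH:6]=[CH:5]2)[C@@H:1]1C=O`

The two reactions drawn here belong to one class: read from left to right, each is a Diels-Alder reaction of a 2-pyrone with an alkene.

What stays the same in the methyl member and the formyl member is the diene: the same pyrone, a six-membered ring holding one oxygen and a lactone carbonyl. Its four diene carbons run C7, C6, C5, C9, with C7 next to the carbonyl carbon and C9 next to the ring oxygen. The partner in each reaction is an alkene with the double bond C1-C3 and a methyl group on C3. Two bonds form in both reactions: C7-C1 and C9-C3. C6 and C5 make no new bond to the alkene. No bond is drawn as breaking. C1-C3, C7-C6 and C5-C9 each drop to a single bond, and C6-C5 rises to a double bond. The one group that is changed stands on C1, an atom that takes on one of the new bonds: the methyl member carries a methyl group there, which makes its alkene a butene, and the formyl member carries a formyl group, which makes its alkene crotonaldehyde. Each product is a bicyclic lactone with C7 and C9 as bridgeheads. Three bridges join them: C6-C5, now the product's alkene; C1-C3; and the lactone's carbonyl carbon and ring oxygen.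

Each structure is the one optimised in the gas phase, with the solvent model added by a single-point calculation; the kind of energy and the level stay the same throughout: electronic energy, at B3LYP-D3(BJ)/def2-SVP; for either member a barrier is the height above the separated molecules; at 1.0 kcal/mol or less a gap counts as too close to call.

The methyl member's barrier stands at 17.9 kcal/mol and the formyl member's at 14.5 kcal/mol in the gas phase; the gap is 3.4 kcal/mol, and the lower barrier is the formyl member's.

In a conductor-like polarizable continuum model of acetonitrile the calculation gives 18.0 kcal/mol for the methyl member and 16.1 kcal/mol for the formyl member; the gap is 1.9 kcal/mol, and the lower barrier is the formyl member's.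

The barriers move by +0.1 kcal/mol for the methyl member and by +1.6 kcal/mol for the formyl member between the gas phase and the conductor-like model of acetonitrile; the gap between the two, counted as the formyl member's barrier less the methyl member's, changes from -3.4 kcal/mol to -1.9 kcal/mol, by 1.5 kcal/mol.

Among 178 counted pairs that 125 reactions of the class form, a barrier's move has a median size of 0.6 kcal/mol, a gap's move one of 0.7 kcal/mol, and eight of ten gaps move by no more than 1.2 kcal/mol; 128 of the pairs have a gap that is called in the gas phase: in the conductor-like model of acetonitrile the order is kept in 111 of these, turned round in none and too close to call in 17; the count takes in this pair too.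

With a further pair of the class in view, the gap in the conductor-like model of acetonitrile is estimated as the gap in the gas phase, plus or minus 1.2 kcal/mol in eight cases of ten; a single barrier moves no further here than a gap: 0.6 kcal/mol in the median against 0.7 kcal/mol; what is counted is what the change of medium does to a pair's gap, not the error of the continuum model.

For this pair the gap's move is 1.5 kcal/mol: beyond the 1.2 kcal/mol that covers eight cases of ten; the formyl member has the lower barrier in the gas phase and in the conductor-like model of acetonitrile alike: the order holds.

How often such an estimate holds was counted on some computed cases of the class; for further cases it may hold less often.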